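In `NC(=O)[CH:10]=[CH2:9]`, the alkene carbon C10 carries the carboxamide group, and its neighbour C9 is a methylene end with nothing on it but two hydrogens. In `Fc1c(F)c(F)c([C:4](=[O:1])[O:8][OH:2])c(F)c1F`, C4 is a carbonyl carbon: it bears a pentafluorophenyl ring, a double bond to O1 and a single bond to O8, and O8 is joined to O2, which ends the chain with the hydrogen H2. The step as drawn is `NC(=O)[CH:10]=[CH2:9].Fc1c(F)c(F)c([C:4](=[O:1])[O:8][OH:2])c(F)c1F>>NC(=O)[C@H:10]1[CH2:9][O:2]1.Fc1c(F)c(F)c([C:4]([OH:1])=[O:8])c(F)c1F`.

The product `NC(=O)[C@H:10]1[CH2:9][O:2]1` contains a three-membered ring of two carbons and one oxygen. The ring oxygen carries the label O2, the outer oxygen of the peroxy chain, and C9 and C10 are its two carbons. C9-O2 forms, C10-O2 forms, and C9-C10 drops to a single bond. On the other side of O2, O2-O8 breaks, and O8 stays on C4. O2-H2 breaks as well. H2 reappears on O1 in `[O:8]=[C:4]([OH:1])c1c(F)c(F)c(F)c(F)c1F`, so H2-O1 forms. As drawn, the atoms O1, C4, O8, O2 and H2 make up one connected chain in the peroxy acid, so the old and new partners of H2 belong to the same molecule. The two oxygens on C4 trade their roles: C4-O1 drops to a single bond and O8-C4 rises to a double bond. That makes three bonds that form, two that break and three that change their order. The carboxamide group and the pentafluorophenyl ring stand on both sides of the arrow as they are. The reaction arrow carries no intermediate, and all eight changes belong to this one step. The question left is how high its barrier is.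

No structure was relaxed in a solvent: each number there rests on single points at the gas-phase geometries and is set against the gas phase; energies are electronic, at B3LYP-D3(BJ)/def2-SVP, the barrier counted from the complex of the two partners; 0.5 kcal/mol or less counts as about the same. For this step the calculation gives a barrier of 21.7 kcal/mol in the gas phase. For acetonitrile, the conductor-like model lowers the barrier by 3.0 kcal/mol; SMD lowers it by 3.0 kcal/mol. For toluene, the conductor-like model lowers the barrier by 1.7 kcal/mol; SMD lowers it by 2.0 kcal/mol. Of the two solvents in the conductor-like model, acetonitrile gives the lower barrier, by 1.3 kcal/mol. By charge is meant the IAO charge. The named atoms are, as drawn, the alkene carbons C9 and C10, the peroxy oxygens O2 and O8, the carbonyl carbon C4 with its oxygen O1, and the hydrogen H2: C9-O2, C10-O2 and H2-O1 form, O2-H2 and O2-O8 break, C9-C10 and C4-O1 drop to single bonds, and O8-C4 rises to a double bond. The named atoms bear about as much charge, whatever its sign, at the transition state as at the reactant end of the path. Take 100 steps computed alike whose named atoms bear about as much charge, signs aside, at the transition state: acetonitrile in the conductor-like model lowers the barrier in 46 of them, leaves it about the same in 36 and raises it in 18; this step is among the 46 with the lower barrier; in SMD acetonitrile lowers this step's barrier.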